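On one partner a bromine and an aldehyde group share the same alkene carbon, and on the other the reacting alkene lies inside a three-membered ring: `Br[C:7](=[CH2:2])[CH:3]=[O:9].C1[CH:6]=[CH:1]1>>Br[C:7]1=[CH:3][O:9][C@H:1]2C[C@H:6]2[CH2:2]1`. As drawn, from left to right, this step is a hetero-Diels-Alder reaction of a heterodiene with an alkene.

The heterodiene is alpha-bromoacrolein, `Br[C:7](=[CH2:2])[CH:3]=[O:9]`, and its four reacting atoms are bonded in the sequence C2, C7, C3, O9. C2 is a methylene end with two hydrogens. C7 carries the bromine and is double-bonded to C2. C3 is the aldehyde carbon with its one hydrogen, and O9 is the aldehyde oxygen, bonded to C3 alone. The alkene is cyclopropene, `C1[CH:6]=[CH:1]1`. C6 and C1 are its two alkene carbons, each with one hydrogen, and both are bonded to the same ring methylene carbon, which stands outside the list of changing bonds.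

Two new bonds form: C2-C6 links the methylene end to one alkene carbon, and O9-C1 links the oxygen to the other. Within the heterodiene, C2-C7 drops to a single bond, C3-O9 drops to a single bond, and C7-C3 rises to a double bond. In the three-membered ring, C6-C1 drops to a single bond.

The product, `Br[C:7]1=[CH:3][O:9][C@H:1]2C[C@H:6]2[CH2:2]1`, has a new ring of six atoms that holds the oxygen, and this ring shares C1 and C6 with the three-membered ring, now saturated. C1 now bears the oxygen, C6 bears C2, and the bromine sits on the new double bond at C7.

Electronic energies in the gas phase, barriers from the separated molecules; both levels on geometries from B3LYP-D3(BJ)/def2-SVP. The barrier of this step: 4.4 kcal/mol at B3LYP-D3(BJ)/def2-SVP; 7.8 kcal/mol at B3LYP-D3(BJ)/def2-TZVP; the move, +3.4 kcal/mol. The 153 steps of its class computed alike show +3.8 kcal/mol in the median for that change, eight of ten between +3.0 kcal/mol and +4.5 kcal/mol: this step lies inside that span. A next step of this class computed alike: its barrier at B3LYP-D3(BJ)/def2-SVP plus the class's median, give or take 0.8 kcal/mol, is what to expect at B3LYP-D3(BJ)/def2-TZVP: it held in eight of ten or more of these steps. For this step too the sum came within the allowance: 8.2 kcal/mol, 0.4 kcal/mol from its barrier at B3LYP-D3(BJ)/def2-TZVP; taken as it is, the barrier at B3LYP-D3(BJ)/def2-SVP misses that at B3LYP-D3(BJ)/def2-TZVP by 3.4 kcal/mol; this step is one of the 153 steps counted.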